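We begin with the frontier orbitals of the two molecules in `CC[C:4](CC)=[O+:9][O-:7].C1CC1C[OH:5]>>CC[C:4](CC)([O:9][OH:7])[O:5]CC1CC1`. Partner A is `CC[C:4](CC)=[O+:9][O-:7]`, which bears C4, O7 and O9, and partner B is `[OH:5]CC1CC1`, which bears H5 and O5. For partner A we read the HOMO of partner A at -5.9 eV at B3LYP-D3(BJ)/def2-SVP and the LUMO of partner A at -1.6 eV at B3LYP-D3(BJ)/def2-SVP. Partner B has the HOMO of partner B at -7.2 eV at B3LYP-D3(BJ)/def2-SVP and the LUMO of partner B at 1.5 eV at B3LYP-D3(BJ)/def2-SVP. Which pairing of an occupied with an empty orbital is the closer one? The gap from the HOMO of partner A to the LUMO of partner B at B3LYP-D3(BJ)/def2-SVP, 7.4 eV, is larger than the gap from the HOMO of partner B to the LUMO of partner A at B3LYP-D3(BJ)/def2-SVP, 5.7 eV.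

As drawn, from left to right, this step is an addition of the O-H bond of a single water or alcohol molecule across a carbonyl oxide, computed in the gas phase.

Now we look at the drawing. In partner A, C4 is doubly bonded to O9, which carries the formal positive charge and is joined to O7, which carries the formal negative charge. Two ethyl groups sit on C4. Partner B carries a three-membered carbon ring. A methylene group links that ring to O5, and O5 holds H5. Two bonds form and one breaks: C4-O5 and O7-H5 form, O5-H5 breaks, and C4-O9 drops to a single bond. Does H5 pass from O5 to O7 in the same event in which C4-O5 forms, or does an intermediate stand between them? The path runs in one stage.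

What does the saddle point look like? The two bonds to hydrogen at the ends of the path are O5-H5 at 0.99 Å at the reactant end of the path and O7-H5 at 0.98 Å at the product end of the path. The optimised structure has 2.01 Å for C4-O5 and 1.45 Å for O7-H5 and 1.08 Å for O5-H5 at the transition state. We fix one convention here: by bond order is meant the Wiberg bond order in the IAO basis, by charge the IAO charge, at B3LYP-D3(BJ)/def2-SVP. How do the two new bonds compare? The bond order of C4-O5 at the transition state, 0.33, and that of O7-H5, 0.28, are about the same. Partner A's double bond shows a C4-O9 bond order of 1.33 at the transition state. And the hydrogen? At the transition state, O7-H5 and O5-H5 are about equally far along, and along the path O7-H5 and O5-H5 change together. Where on the path are we? The three forming and breaking bonds have made 27% of their change in bond order on average at the transition state, and the saddle point is early.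

Which partner gives electrons? Partner B has given up 0.05 e of charge at the transition state, and partner A has taken up 0.05 e of charge at the transition state.

Now to the energies: unless something else is named, barriers are counted from the separated molecules and given in enthalpy, in the gas phase, at ωB97M-V/def2-TZVP//B3LYP-D3(BJ)/def2-SVP. What does it cost to bend each partner into shape? The electronic distortion energy of partner A at B3LYP-D3(BJ)/def2-SVP in the gas phase, 19.5 kcal/mol, is larger than that of partner B, 6.9 kcal/mol. Opposite this cost stands an electronic interaction energy of -35.4 kcal/mol between the two distorted partners at the transition state at B3LYP-D3(BJ)/def2-SVP in the gas phase.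

How high is the barrier? The calculation gives a -4.8 kcal/mol barrier in enthalpy above the separated molecules at ωB97M-V/def2-TZVP//B3LYP-D3(BJ)/def2-SVP in the gas phase. Beside it stands a 6.0 kcal/mol barrier in enthalpy above the complex of the two partners at ωB97M-V/def2-TZVP//B3LYP-D3(BJ)/def2-SVP in the gas phase. The separated molecules first bind to a complex that lies 10.8 kcal/mol below them; the saddle point lies above that complex and below the separated molecules: hence the minus sign.

Where does the step end? It closes with a -41.4 kcal/mol reaction energy in enthalpy between the separate, relaxed molecules of the two sides at ωB97M-V/def2-TZVP//B3LYP-D3(BJ)/def2-SVP in the gas phase.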